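`C[S@@+:1]([CH-:6]c1ccoc1)[CH:2]1CCC[CH2:7]1`

Sulfur S1 of the reactant carries a formal positive charge and three carbon groups: a methyl group, the cyclopentyl group through its ring carbon C2, and C6, which bears the formal negative charge, one hydrogen and a furan ring. The step is drawn as `C[S@@+:1]([CH-:6]c1ccoc1)[CH:2]1CCC[CH2:7]1>>C[S:1][CH2:6]c1ccoc1.C1C[CH:2]=[CH:7]C1`. The step drawn here, read from left to right, is an alpha',beta elimination of a free sulfonium ylide over five centres, the ylide carbon taking the beta hydrogen, giving an alkene and a sulfide. The furan ring is attached to C6 through the ring carbon one atom removed from the ring oxygen. C2 holds one hydrogen, and its ring neighbour C7 is a methylene carbon with H7 as one of its two hydrogens. In the drawn reactant, the connection from C6 to H7 runs over S1, C2 and C7. The H7-C7 bond breaks and the new H7-C6 bond forms. The C2-S1 bond breaks, and C7-C2 rises to a double bond. New in `C[S:1][CH2:6]c1ccoc1` is a neutral sulfur S1 bearing two carbon groups, with C6 now a methylene carbon that holds the former H7 and the furan ring. New in `[CH:7]1=[CH:2]CCC1` is the ring alkene, with one hydrogen each on C2 and C7. One level throughout, B3LYP-D3(BJ)/def2-SVP, gas phase, geometries and harmonic frequencies included; in this class one molecule passes through the saddle point; each barrier is taken from the reactant at its lowest located minimum. A barrier with zero-point energy is the electronic barrier plus the change in the energy that vibrations retain at absolute zero. In electronic energy the barrier is 10.9 kcal/mol, with zero-point energy 8.3 kcal/mol: this step's correction comes to -2.6 kcal/mol. -2.2 kcal/mol is the median correction over 62 of the class's steps, and -2.4 kcal/mol to -1.9 kcal/mol holds four in five of them; the step told here lies under that range. With 2.2 kcal/mol taken off, the electronic barrier met the barrier with zero-point energy within 0.3 kcal/mol in at least four of five counted steps; the same serves for a further step of the class. What the median correction gives here, 8.7 kcal/mol, misses the computed 8.3 kcal/mol by 0.4 kcal/mol: outside the margin.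

How often such an estimate holds was counted on some computed cases of the class; for further cases it may hold less often.

This step's electronic barrier is better taken from ωB97M-V/def2-TZVP, which on the same geometries gives 21.3 kcal/mol.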